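`CCC(=O)[CH2:4][c:5]1[n:8][o:7][c:9](=O)[o:2]1>>CCC(=O)[CH2:4][N:8]=[C:5]=[O:2].O=[C:9]=[O:7]`

`CC(=O)c1ccc([CH2:4][c:5]2[n:8][o:7][c:9](=O)[o:2]2)cc1>>CC(=O)c1ccc([CH2:4][N:8]=[C:5]=[O:2])cc1.O=[C:9]=[O:7]`

Taken from left to right as drawn, the one reaction is a loss of carbon dioxide from a dioxazolone to an isocyanate (the Lossen type) and so is the other.

One group is changed between the two: the propanoyl member has a propanoyl group on C4, and the 4-acetylphenyl member has a 4-acetylphenyl group there. In each reaction the left-hand side is one molecule, a dioxazolone, with a five-membered ring of two carbons, two oxygens and one nitrogen. Its ring atoms in sequence are C5, N8, O7, C9 and O2; C9 also bears a carbonyl oxygen outside the ring, and C5 is bonded to the methylene carbon C4. The right-hand side is two molecules. One is an isocyanate, in which C4 is bonded to N8 and the chain N8, C5, O2 is joined by two double bonds. The other is carbon dioxide, made of C9, O7 and that carbonyl oxygen.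

The bond changes are the same in both members. C4-N8 forms, and it is the one new bond. C4-C5, N8-O7 and C9-O2 break. C5-O2 rises to a double bond, and O7-C9 rises to a double bond as well.

The changed group sits directly on C4 on both sides, an atom whose bonds change. In the propanoyl member the group's carbonyl carbon is bonded to C4. In the 4-acetylphenyl member a benzene ring carbon is bonded to C4, and the acetyl group stands on the ring carbon opposite that one.

Reaction energies are ranked with their signs, the more negative being the lower, and not ranked at 1.0 kcal/mol or less apart; what is compared throughout is the reaction energy at B3LYP-D3(BJ)/def2-SVP in the gas phase; reactants and products keep the structures optimised at B3LYP-D3(BJ)/def2-SVP, where their harmonic frequencies are computed as well; one definition serves both members: right-hand side less left-hand side, taken between the separate, relaxed molecules of the two sides; free energy is meant at 298.15 K, with each molecule as an ideal gas at 1 atm; where one molecule becomes two, vibration is traded for the free motion of a further molecule, and the entropy so gained puts the reaction energy in free energy below the electronic one.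

The reaction energies in electronic energy are -41.7 kcal/mol (the propanoyl member) and -38.8 kcal/mol (the 4-acetylphenyl member): the propanoyl member is lower in reaction energy by 2.9 kcal/mol.

For the reaction energy in free energy the calculation returns -55.4 kcal/mol for the propanoyl member and -53.0 kcal/mol for the 4-acetylphenyl member: the propanoyl member is lower in reaction energy by 2.4 kcal/mol.

Subtracting the propanoyl member's reaction energy from the 4-acetylphenyl member's gives the energy of a formal exchange: the 4-acetylphenyl member's reaction forwards, the propanoyl member's backwards.

As the kind of energy changes, the propanoyl member's reaction energy shifts by -13.7 kcal/mol, the 4-acetylphenyl member's by -14.2 kcal/mol; with its sign, the difference is +2.9 kcal/mol before and +2.4 kcal/mol after the change, 0.5 kcal/mol apart.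

For 269 pairs from 190 reactions of the class, by size, reaction energies shift by 14.1 kcal/mol in the median and differences change by 0.3 kcal/mol; eight in ten differences change by no more than 0.6 kcal/mol; a lower member can be named in electronic energy in 104 pairs: in free energy the same member is lower in 93, the other in none, and the call is too close in 11; this pair was itself counted.

If a further pair from the class is to be judged, the difference in free energy can be put equal to the one in electronic energy, a rule that is off by 0.6 kcal/mol or less eight times out of ten; the lower member stays the lower in 93 of 104 pairs that can be ranked; single reaction energies are shifted at least twice as much, 14.1 kcal/mol against 0.3 kcal/mol in the median; the counts compare one setting with the other and give no verdict on the harmonic treatment.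

Held against that rule, this pair's difference changes by 0.5 kcal/mol, within the rule's 0.6 kcal/mol; in electronic energy as in free energy, the lower reaction energy belongs to the propanoyl member.

How often such an estimate holds was counted on some computed cases of the class; for further cases it may hold less often.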